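Which bonds have to be made and broken, by their atom labels, in `N/N=[C:4](/N)[CH:6](O)[C-:7]=[NH2+:1]>>N/N=[C:4](N)\[C:7]([NH2:1])=[CH:6]\O`? The steps classed with this one are steps that start from one molecule, taken from a public data set and computed anew; they share one pattern of bonds with it: a carbon-carbon bond forms, a carbon-carbon bond breaks, a carbon-carbon single bond becomes a double bond and a carbon-nitrogen double bond becomes a single bond. Of a structure only the changing bonds, and which of them have an atom in common, decide on membership; 10 non-hydrogen atoms is the largest member's size. On your drawing, C4-C7 forms and C4-C6 breaks, while C7-N1 drops to a single bond and C7-C6 rises to a double bond. What are you starting from? The reactant is an open chain of three carbons, C4, C6 and C7 in that order, neutral overall, with a formal minus charge on C7 and a formal plus charge on N1. What sits on C4? It carries an amino group and a double bond to a nitrogen that bears a second amino group, and its third bond goes to C6. C6 carries a hydroxyl group and one hydrogen. And C7? It has two neighbours as drawn, C6 and N1, and N1 bears two hydrogens. At the saddle point, three of the four labelled atoms form a ring and the other labelled atom lies outside it. What is new in the product? C7 now bears C4, the amino group N1 and the double bond to C6, C6 is the hydroxyl-bearing end of that double bond, and the formal charges are gone.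

Electronic energies in the gas phase, barriers from the minimum at the reactant end of the path; both levels on geometries from B3LYP-D3(BJ)/def2-SVP. This step's barrier is 24.2 kcal/mol at B3LYP/def2-SVP and 23.9 kcal/mol at B3LYP-D3(BJ)/def2-SVP: it moves by -0.3 kcal/mol. That move has a median of +0.2 kcal/mol in its class (137 steps computed alike) and runs from -0.4 kcal/mol to +0.6 kcal/mol in eight of ten: this step lies inside that span. The class's median move is small, +0.2 kcal/mol, so it is the allowance that counts; the barrier at B3LYP-D3(BJ)/def2-SVP of a next step computed alike is estimated by its barrier at B3LYP/def2-SVP with the class's median added, give or take 0.6 kcal/mol: the sum lay that near in eight of ten or more of the steps counted. Taken as it is, this step's barrier at B3LYP/def2-SVP misses the one at B3LYP-D3(BJ)/def2-SVP by 0.3 kcal/mol; with the median added the sum reads 24.4 kcal/mol and misses by 0.5 kcal/mol: within the allowance; here the barrier at B3LYP/def2-SVP taken as it is lies nearer than the sum. This step is one of the 137 steps counted.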